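At the reactant end of the path, before any bond has started to change, the molecule is an open-chain ketone with a conjugated carbon chain on its carbonyl group, and the step leads from it to a cyclic ether: `N#Cc1ccc([C:8](/[CH:2]=[CH:7]\[CH:1]=[CH2:3])=[O:5])cc1>>N#Cc1ccc([C:8]2=[CH:2][CH:7]=[CH:1][CH2:3][O:5]2)cc1`. The step drawn here, read from left to right, is a 6 pi electrocyclic ring closure. Read along the open chain of the reactant, the reacting atoms run O5, C8, C2, C7, C1, C3. O5 is double-bonded to C8, C2 to C7, and C1 to C3, while C2-C8 and C1-C7 are drawn as single bonds. Three double bonds thus alternate with two single bonds, and the two ends of the conjugated chain are O5 and C3. C8 is the carbonyl carbon and bears an aryl group, a benzene ring with a cyano group para to C8. C2, C7 and C1 each bear one hydrogen atom and no other substituent. C3 is a methylene end with two hydrogen atoms, and O5 carries no substituent. The double bond between C2 and C7 is drawn cis, with C8 and C1 on the same side of it. The one new bond is C3-O5, which forms between the methylene end and the carbonyl oxygen and closes the chain. Five other bonds change their order, and no bond breaks. C8-O5 drops to a single bond, so the carbonyl group is gone from the product. C2-C8 rises to a double bond. C7-C2 drops to a single bond. C1-C7 rises to a double bond. C3-C1 drops to a single bond, and C3 becomes a methylene group of the ring, bonded to O5. The benzene ring and the cyano group keep their bonds as drawn. The product contains a six-membered ring with one oxygen atom and two carbon-carbon double bonds. Going round that ring from oxygen, O5 is joined to C3, then come C1, C7, C2 and C8, and C8 is joined back to O5. The double bonds of the ring are C1-C7 and C2-C8, and C8 carries both the ring oxygen and the aryl group. At B3LYP-D3(BJ)/def2-SVP in the gas phase: electronic energies, counted from the minimum at the reactant end of the path; a bond's progress is the share made of its change in Wiberg bond order between the path's two ends. The step has a barrier of 16.3 kcal/mol and a reaction energy of -6.5 kcal/mol. The saddle point has C3-O5 at 1.98 Å (bond order 0.37). The 174 steps of its class, computed alike, have a median of 40% for how far the forming bond has come at the saddle point, and eight of ten lie between 37% and 41%; here it is 37%: this step lies at the lower edge of that span, within a point of its end. Cut in two at their median reaction energy, -22.7 kcal/mol, these steps part so: the more downhill half has its saddle points at a median of 41%, the other half at 39%: 2 points apart, the more downhill half the further along, but step by step the tie is weak (a correlation of -0.45 between reaction energy and progress; short of -0.50): in this class the two halves do not part clearly; this step is of the less downhill half. The 87 classes computed alike, cut in three by their median reaction energies: in the most downhill third (-107.9 kcal/mol to -31.5 kcal/mol) the classes' saddle points lie at a median of 27%, in the middle third at 39%, in the third at the uphill end (-9.5 kcal/mol to +39.7 kcal/mol) at 51%; this step's class, at -22.7 kcal/mol, is of the middle third; for related steps textbooks know this direction, the more downhill the earlier the saddle point, as the Hammond postulate; inside this step's own class, as said, the halves do not show it. Within 3 points of the median of this step's class: there lie eight of ten or more of its steps, and so much a next step of the class has to allow for.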